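`C[C@H:5]1[CH:8]=[CH:4][CH2:6][S@:3](=O)[O:9]1`

C6-S3 and C5-O9 are the bonds to break in `C[C@H:5]1[CH:8]=[CH:4][CH2:6][S@:3](=O)[O:9]1>>C/[CH:5]=[CH:8]\[CH:4]=[CH2:6].O=[S:3]=[O:9]`. The step drawn here, read from left to right, is a retro-hetero-Diels-Alder loss of sulfur dioxide from a sultine to a diene. The sultine `C[C@H:5]1[CH:8]=[CH:4][CH2:6][S@:3](=O)[O:9]1` is a six-membered ring of S3, O9, C5, C8, C4 and C6. S3 carries a second oxygen, doubly bonded and outside the ring, and is drawn as a stereocentre. C5 is a stereocentre too, with a methyl group and a hydrogen; C6 is a methylene; C8 and C4 each carry one hydrogen and share the ring's double bond. On the right stand two molecules. One is the diene `[CH2:6]=[CH:4]/[CH:8]=[CH:5]\C`, a five-carbon chain with the methyl group on C5. C8-C5 rises to a double bond, C6-C4 rises to a double bond at the methylene end, and C4-C8 drops to a single bond. Across C8-C5 the methyl group and C4 are drawn cis. The other molecule is sulfur dioxide, `O=[S:3]=[O:9]`, where O9-S3 rises to a double bond beside the oxygen already doubly bonded to S3. One set of geometries, optimised at B3LYP-D3(BJ)/def2-SVP, serves both levels; a reaction energy is the difference between the separate, relaxed molecules of the two sides; all energies are electronic energies in the gas phase. This step's reaction energy reads 9.1 kcal/mol at B3LYP/def2-SVP and 15.7 kcal/mol at B3LYP-D3(BJ)/def2-SVP: a shift of +6.6 kcal/mol. Over 326 counted steps of this class, the shift has a median of +7.7 kcal/mol, eight of ten from +6.0 kcal/mol to +8.9 kcal/mol; among those counted, this step lies inside that span. For a further step in this class, the class's rule gives that step's reaction energy at B3LYP-D3(BJ)/def2-SVP as the one at B3LYP/def2-SVP plus 7.7 kcal/mol, allowing 1.7 kcal/mol, that span's farthest reach from its median; that margin is on the change of level alone. For this step the rule yields 9.1 kcal/mol plus 7.7 kcal/mol, that is 16.8 kcal/mol; the value computed at B3LYP-D3(BJ)/def2-SVP is 15.7 kcal/mol, a gap of 1.1 kcal/mol, inside the margin. A basis as small as def2-SVP describes oxidised sulfur poorly. This step's reaction energy is better taken from ωB97M-V/def2-TZVP, which on the same geometries gives +11.2 kcal/mol.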